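The bonds to be made and broken can be read off `COC(=O)[N-:4][N+:6](C)=[CH2:8].C[Se][CH:5]=[CH2:3]>>COC(=O)[N:4]1[N:6](C)[CH2:8][CH2:3][C@H:5]1[Se]C`: C8-C3 and N4-C5 form, and C8-N6 and C3-C5 each drop to a single bond. Start with the partner `[CH2:8]=[N+:6](C)[N-:4]C(=O)OC`. Its atoms N4, N6 and C8 make a chain of three. N4 carries a formal negative charge and the methoxycarbonyl group, N6 in the middle carries a formal positive charge and a methyl group, and C8 is a methylene end, double-bonded to N6. The other partner, `[CH2:3]=[CH:5][Se]C`, brings two alkene carbons: C5 holds the methylselanyl group and one hydrogen, and C3 is a methylene end.

Both ends of the chain, N4 and C8, have to find a carbon of the alkene, and the drawn product `COC(=O)[N:4]1[C@H:5]([Se]C)[CH2:3][CH2:8][N:6]1C` says which one goes where. C8 is joined to C3 and N4 to C5, so the carbon with the selenium ends up bonded to the nitrogen with the methoxycarbonyl group. The product has a five-membered ring made of N4, N6, C8, C3 and C5. Both formal charges are gone from it: N4 has three single bonds, to the carbonyl carbon, N6 and C5, and N6 has three, to its methyl group, N4 and C8. C8 and C3 are now two neighbouring methylene groups, and C5 is a stereocentre, drawn with a defined configuration, that bears selenium, N4, C3 and hydrogen.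

How high is the barrier to this ring closure?

No structure was relaxed in a solvent: each number there rests on single points at the gas-phase geometries and is set against the gas phase; energies are electronic, at B3LYP-D3(BJ)/def2-SVP, the barrier counted from the complex of the two partners; 0.5 kcal/mol or less counts as about the same. The calculation gives this endo transition state a barrier of 8.3 kcal/mol in the gas phase. In acetonitrile the conductor-like model raises the barrier by 1.2 kcal/mol and SMD raises it by 0.8 kcal/mol. In toluene the conductor-like model raises the barrier by 0.7 kcal/mol and SMD raises it by 0.2 kcal/mol: the second counts as about the same as in the gas phase. In the conductor-like model the barrier comes out about the same in acetonitrile and in toluene: 0.5 kcal/mol apart. The charges are IAO charges. The labelled atoms are N4, N6 and C8 of the nitrogen partner and C3 and C5 of the selenium partner, and at them C8-C3 and N4-C5 form and C8-N6 and C3-C5 each drop to a single bond. At the transition state the labelled atoms bear 0.19 e less charge, signs aside, than at the reactant end of the path. Take 100 steps computed alike whose labelled atoms bear over 0.10 e less charge, signs aside, at the transition state: acetonitrile in the conductor-like model lowers the barrier in 31 of them, leaves it about the same in 35 and raises it in 34; this step is among the 34 with the higher barrier; in SMD acetonitrile raises this step's barrier.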